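`[H]/[N:1]=[C:8](\O)[CH2:9]/[C:2](C)=N\C`

Four atoms make up the ring in which the bonds change at the saddle point: N1, C8, C9 and C2. The starting material is `[H]/N=C(\O)C/C(C)=N\C`, with labels `[H]/[N:1]=[C:8](\O)[CH2:9]/[C:2](C)=N\C`. In it C9 is a methylene group that links two carbons, each doubly bonded to a nitrogen: C8, which carries the hydroxyl group and N1 with its hydrogen, and C2, which carries a methyl group and the nitrogen bearing a methyl group. The product is `[CH2:9]=[C:8](O)[NH:1]/[C:2](C)=N\C`. To get there, C2 has to change its neighbour within the same molecule. N1-C2 forms and C2-C9 breaks. In the drawn structures N1-C8 drops to a single bond and C8-C9 rises to a double bond, so C9 ends as a terminal methylene end and N1 as the link between C8 and C2.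

The saddle point and the minima on either side of it were optimised at B3LYP-D3(BJ)/def2-SVP, and every other level named below is a single point on those structures. Two things are open. How high is the barrier for this shift of C2 from carbon to nitrogen? And how far does the number differ from one level to the next?

A word on conventions comes before any energy: energies are given in electronic energy at B3LYP-D3(BJ)/def2-SVP in the gas phase, unless something else is named, and a barrier is counted from the minimum at the reactant end of the path.

As for the barrier, on the geometries optimised at B3LYP-D3(BJ)/def2-SVP, the saddle point's and those of the minima on both sides, the barrier in electronic energy above the minimum at the reactant end of the path in the gas phase comes to 57.3 kcal/mol at B3LYP-D3(BJ)/def2-SVP, 57.6 kcal/mol at B3LYP/def2-SVP and 61.4 kcal/mol at ωB97M-V/def2-TZVP.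

Next come the energies of the two end points. At the level of the geometries the step has a reaction energy in electronic energy between the minima at the two ends of the path at B3LYP-D3(BJ)/def2-SVP in the gas phase that comes to 2.5 kcal/mol. The single points yield a reaction energy in electronic energy between the minima at the two ends of the path at B3LYP/def2-SVP//B3LYP-D3(BJ)/def2-SVP in the gas phase that comes to 2.1 kcal/mol. The third level yields a reaction energy in electronic energy between the minima at the two ends of the path at ωB97M-V/def2-TZVP//B3LYP-D3(BJ)/def2-SVP in the gas phase that comes to 5.1 kcal/mol.

Now the shifts in the barrier, in the same order of levels. Set against B3LYP-D3(BJ)/def2-SVP, B3LYP/def2-SVP//B3LYP-D3(BJ)/def2-SVP moves the barrier, counted from the minimum at the reactant end of the path, by 0.2 kcal/mol, which counts as about the same, both in electronic energy in the gas phase. Set against B3LYP-D3(BJ)/def2-SVP, ωB97M-V/def2-TZVP//B3LYP-D3(BJ)/def2-SVP raises the barrier, counted from the minimum at the reactant end of the path, by 4.1 kcal/mol, both in electronic energy in the gas phase.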